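`[H]/N=C(\C)[C:3](=O)[C:2](=[O:7])[NH:4]O`

Which bonds have to be made and broken among C2, C3, N4 and O7 in `[H]/N=C(\C)[C:3](=O)[C:2](=[O:7])[NH:4]O>>[O+:7]#[C-:2].[H]/N=C(\C)[C:3](=O)[NH:4]O`? A carbon-nitrogen bond forms, a carbon-carbon bond breaks, a carbon-nitrogen bond breaks and a carbon-oxygen double bond becomes a triple bond: this step and the other members of its class, steps that start from one molecule, taken from a public data set and computed anew, share this pattern of bonds. In the steps of one class the same bonds change and the same ones share an atom; the members have at most 10 non-hydrogen atoms.

What is the starting molecule? It is the open chain `[H]/N=C(\C)[C:3](=O)[C:2](=[O:7])[NH:4]O`. A methyl group and an imine nitrogen carrying one hydrogen stand on a carbon that is bonded to C3. C3 is a ketone carbon. Its neighbour C2 is the carbonyl carbon of a hydroxamic acid group, doubly bonded to O7 and singly bonded to N4. N4 bears one hydrogen and a hydroxyl group.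

What changes at these atoms? C2 stands between C3 and N4 in the chain. C2-C3 breaks and N4-C2 breaks, while N4-C3 forms as a new bond in the same step. C2-O7 rises to a triple bond.

What shape do the reacting atoms take at the saddle point? Three of the four labelled atoms form a ring there, and the fourth lies outside it.

What results? Two molecules result. One is carbon monoxide, `[C-:2]#[O+:7]`, with a formal negative charge on C2 and a formal positive charge on O7. The other is `[H]/N=C(\C)[C:3](=O)[NH:4]O`, in which C3 has become the carbonyl carbon of the hydroxamic acid group.

In this class one molecule passes through the saddle point; level, geometries and harmonic frequencies: B3LYP-D3(BJ)/def2-SVP, gas phase; both barriers count from the minimum at the reactant end of the path. The energy that vibrations keep at absolute zero, the zero-point energy, differs between starting point and saddle point: that difference is added to the electronic barrier. With zero-point energy the barrier of this step reads 58.6 kcal/mol, in electronic energy 60.7 kcal/mol: they differ by the correction, -2.1 kcal/mol. 61 steps counted for the class: a median correction of -3.0 kcal/mol, four in five between -3.6 kcal/mol and -2.3 kcal/mol; this step's correction lies over that range. With only the electronic barrier of a further step in hand: take off 3.0 kcal/mol, keep 0.7 kcal/mol as margin; at least four of five counted steps lay inside. For this step the median correction gives 57.7 kcal/mol, the computed barrier 58.6 kcal/mol: a gap of 0.9 kcal/mol, outside the margin.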